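Which bonds have to be made and broken, named by their atom labels, in the step `CO[C:5](=[O:6])[N-:3][N+:9]#[C:8]c1cccc(C#N)c1>>CO[c:5]1[o:6][c:8](-c2cccc(C#N)c2)[n:9][n:3]1`? As drawn, from left to right, this step is a ring closure of an N-acyl nitrile imine to a 1,3,4-oxadiazole. The ring closes through the carbonyl oxygen of the alkoxycarbonyl group on nitrogen, not through that group's alkoxy oxygen. One bond has to be made, C8-O6, and as drawn none has to be broken. In the reactant `CO[C:5](=[O:6])[N-:3][N+:9]#[C:8]c1cccc(C#N)c1`, C5 is the carbonyl carbon: it carries the methoxy group, a double bond to O6 and a single bond to N3. N3 bears a formal negative charge and is bonded to N9, which bears a formal positive charge. N9 is joined to C8 by a triple bond. C8 carries a phenyl ring, and that ring has a cyano group meta to C8. The two formal charges cancel, and the molecule is neutral overall. Closing C8-O6 gives a ring of five atoms: C5, O6, C8, N9 and N3. The product `CO[c:5]1[n:3][n:9][c:8](-c2cccc(C#N)c2)[o:6]1` carries no formal charge on any atom. In a Kekulé drawing of this ring, C5-O6 drops to a single bond, N3-C5 rises to a double bond and C8-N9 drops to a double bond. Each ring carbon then holds one double bond, to a nitrogen, and one single bond to O6. One level serves throughout, B3LYP-D3(BJ)/def2-SVP, and the energies are electronic; the zero of every barrier is the reactant at its lowest located minimum; a solvent model enters by single points alone, on the geometries optimised in the gas phase. This step has a barrier of 9.1 kcal/mol in the gas phase and one of 12.3 kcal/mol in a conductor-like polarizable continuum model of acetonitrile; the shift with the change of medium is +3.2 kcal/mol. Looking at all 134 counted steps of this class, this change of medium moves the barrier by +1.5 kcal/mol in the median; +0.6 kcal/mol to +1.9 kcal/mol covers eight of ten steps; this step is one of the counted; it lies above that span. With a further step of the class in view, add 1.5 kcal/mol to the value in the gas phase, and the result estimates that step's barrier in the conductor-like model of acetonitrile; the margin that goes with the estimate is 0.9 kcal/mol (so far does the span reach from its median); the margin tells how well the one medium's barrier can stand in for the other's, nothing on the continuum model's accuracy; the margin of this class is larger than half of its median shift (0.9 kcal/mol against 1.5 kcal/mol): in eight of ten counted steps the barrier shifts the same way, by +0.6 kcal/mol at one end and +1.9 kcal/mol at the other. Carried out on this step, the rule gives 9.1 kcal/mol plus 1.5 kcal/mol, that is 10.6 kcal/mol; computed in the conductor-like model of acetonitrile, the barrier is 12.3 kcal/mol; the two lie 1.7 kcal/mol apart, outside the margin; with nothing added the gap would be 3.2 kcal/mol.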